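Let us start from the bonds that change, read off the whole reaction: `C/[CH:9]=[N:1]/[C:6](C)(C)[CH:8](C)C>>C[C-:9]=[N+:1]=[C:6](C)C.C[CH2:8]C`. As drawn, the molecule is an imine of acetaldehyde whose nitrogen carries a quaternary carbon with two methyl groups and an isopropyl group. C8-H9 forms, while C9-H9 breaks and C6-C8 breaks, and we end with propane beside a fragment drawn with a carbon-nitrogen-carbon chain of two double bonds.

We keep in mind that the product end of the path is one complex in which the product molecules lie side by side.

Atom by atom, the IAO charge, at B3LYP-D3(BJ)/def2-SVP, in e at the reactant end of the path, then at the transition state, then at the product end: C9 0.04, 0.02, -0.09; H9 0.08, 0.13, 0.10; C8 -0.10, -0.26, -0.21; C6 0.14, 0.14, 0.05; N1 -0.28, -0.16, -0.03.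

C8 is the methine carbon of the isopropyl group, joined in the drawing to two methyl groups and to the quaternary carbon, and on the way to the transition state C8 has become more negative by 0.16 e: the largest such shift among the named atoms. N1 is the imine nitrogen, which sits between the carbon that bears H9 and the quaternary carbon, and in the calculation on the way to the transition state N1 has become more positive by 0.12 e: the largest such shift among the named atoms.

Once more in the order reactant end of the path, transition state, product end, the bonds that change have these Wiberg orders (IAO basis, at B3LYP-D3(BJ)/def2-SVP): C8-H9 0.00, 0.44, 0.95; C9-H9 0.92, 0.49, 0.00; C6-C8 0.95, 0.30, 0.00; C6-N1 0.99, 1.34, 1.59.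

C6-C8 ties the isopropyl group to the quaternary carbon, and C9-H9 is the bond from the imine carbon to its only hydrogen; among the bonds that form or break the one furthest along at the transition state is C6-C8, which breaks, at 68% of its change in bond order; the one least far along is C9-H9, which breaks, at 46%.

A synchronicity of 1 would mean that the bonds that form or break (C8-H9, C9-H9 and C6-C8) have all gone through the same share of their change in bond order at the transition state; it is 0.86, and the bonds that only change their order are not counted in it.

Added up over the changing bonds that end at one atom, the Wiberg orders at the reactant end of the path, at the transition state and at the product end come to: C8 (C8-H9 and C6-C8): 0.95, 0.74, 0.95, lowest at the transition state.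

For this passage of H9 from the imine carbon to the departing isopropyl group, we get from the calculation a barrier in electronic energy above the minimum at the reactant end of the path at ωB97M-V/def2-TZVP//B3LYP-D3(BJ)/def2-SVP in the gas phase that comes to 79.3 kcal/mol.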